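The first thought on seeing the structures goes to the ring that closes in this reaction: `Fc1cccc([C:9]([CH:1]=[C:8]=[O:3])=[O:7])c1.[CH2:6]=[O:5]>>Fc1cccc([C:9]2=[CH:1][C:8](=[O:3])[O:5][CH2:6][O:7]2)c1`. As drawn, from left to right, this step is a [4+2] cycloaddition of an alpha-oxoketene with a carbonyl compound to a 1,3-dioxin-4-one. Partner A is `[O:3]=[C:8]=[CH:1][C:9](=[O:7])c1cccc(F)c1`, which bears C1, O3, O7, C8 and C9, and partner B is `[CH2:6]=[O:5]`, which bears O5 and C6. The product is drawn with a six-membered ring. The two new bonds are O7-C6 and C8-O5. In the drawing, C9-C1 rises to a double bond, while O7-C9, C1-C8 and C6-O5 each drop to a single bond. Every pair of atoms bonded in the reactants stays bonded in the product, and the fluorinated aryl ring stays on C9.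

The forecaster reasoned that partner A should offer O7 and C8 as the two ends of a four-atom unit and that partner B should supply the two remaining ring atoms. The forecaster reasoned that a lone pair on O7 would attack C6 and that O5 would add at C8. The forecaster expected the aryl group on C9 to stabilise partner A slightly and to raise the barrier a little. The forecaster judged that the closure should still be easy since partner B is small and its C6 would be very electrophilic. The forecaster expected C8-O5 to be the more advanced bond since C8 should be the most electrophilic centre. The forecaster reasoned that O7-C6 should stay long since a ketone oxygen would be a weak nucleophile. The forecaster concluded that a saddle point with one bond advanced, the other long and the pi system partly reorganised should stand centrally on the path.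

The calculation takes up these questions one at a time. The level is ωB97M-V/def2-TZVP//B3LYP-D3(BJ)/def2-SVP in the gas phase and the energies are given in electronic energy, unless something else is named; a barrier is counted from the complex of the two partners. How high does the saddle point stand above the complex? With the saddle point and the minima on both sides kept as optimised at B3LYP-D3(BJ)/def2-SVP, the barrier in electronic energy above the complex of the two partners in the gas phase comes to 4.5 kcal/mol at B3LYP-D3(BJ)/def2-SVP, 6.3 kcal/mol at B3LYP-D3(BJ)/def2-TZVP, 7.8 kcal/mol at M06-2X/6-31G(d), 6.6 kcal/mol at ωB97X-D/def2-SVP and 7.9 kcal/mol at ωB97M-V/def2-TZVP. The blind forecast of 12.0 kcal/mol for the barrier in electronic energy above the complex of the two partners at ωB97M-V/def2-TZVP//B3LYP-D3(BJ)/def2-SVP in the gas phase was 4.1 kcal/mol too high.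

What does reaching that saddle point ask of each partner? The electronic distortion energy of partner B at B3LYP-D3(BJ)/def2-SVP in the gas phase, 1.0 kcal/mol, is smaller than that of partner A, 9.7 kcal/mol. Set against this cost is an electronic interaction energy of -12.9 kcal/mol between the two distorted partners at the transition state at B3LYP-D3(BJ)/def2-SVP in the gas phase. Between the frontier orbitals of the two partners, the gap from the HOMO of partner A to the LUMO of partner B at B3LYP-D3(BJ)/def2-SVP, 5.9 eV, is larger than the gap from the HOMO of partner B to the LUMO of partner A at B3LYP-D3(BJ)/def2-SVP, 5.3 eV. Across the whole step, the calculation arrives at a reaction energy of -30.0 kcal/mol in electronic energy between the minima at the two ends of the path at ωB97M-V/def2-TZVP//B3LYP-D3(BJ)/def2-SVP in the gas phase.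

The geometry comes next, with the two contacts that close the ring. The optimised saddle point has O7-C6 at 2.21 Å at the transition state. The forecast of 2.25 Å for O7-C6 was 0.04 Å too long, which counts as a hit. The path closes on O7-C6 at 1.42 Å at the product end of the path. The other ring contact appears as C8-O5 at 2.18 Å at the transition state. The forecast of 1.85 Å for C8-O5 was 0.33 Å too short. Its value in the ring is C8-O5 at 1.38 Å at the product end of the path.

Bond orders describe the electrons where lengths describe the atoms. By bond order is meant the Wiberg bond order in the IAO basis, at B3LYP-D3(BJ)/def2-SVP. Within partner A, the three bonds of the drawn reorganisation appear as C9-C1 with a bond order of 1.16 at the transition state, O7-C9 with a bond order of 1.64 and C1-C8 with a bond order of 1.49. Partner B contributes C6-O5 with a bond order of 1.78. For the two ring contacts, the bond order of O7-C6 at the transition state, 0.16, and that of C8-O5, 0.16, are about the same. How far has each of them come on its way to the product? O7-C6 has covered 14% of the way to its product bond order at the transition state, and C8-O5 has covered 16% of the way to its product bond order. On average the two forming bonds stand at 15% of their change in bond order. The blind forecast that the transition state would be central does not hold: the transition state is early.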